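`O[c:2]1[nH][cH:3][cH:4][cH:7]1`

The bonds to make and rework lie among C2, C3, C4 and C7 in this reaction: `O[c:2]1[nH][cH:3][cH:4][cH:7]1>>O[C@@:2]12N[C@@H:3]1[CH:4]=[CH:7]2`. The steps of one class all share one pattern of changing bonds between the same elements; in this step a carbon-carbon bond forms, an aromatic carbon-carbon bond becomes a double bond, two aromatic carbon-carbon bonds become single bonds and two aromatic carbon-nitrogen bonds become single bonds; the members are steps that start from one molecule, taken from two public data sets and computed anew. The sorting looks at the changing bonds and at which of them share an atom, at nothing beyond in the molecule; the members hold up to 9 non-hydrogen atoms.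

The reactant is a pyrrole, a five-membered aromatic ring of four carbons and one nitrogen, and the nitrogen carries a hydrogen. The two ring carbons bonded to the nitrogen are C2 and C3. C2 bears a hydroxyl group, while C3, C4 and C7 bear one hydrogen each. C7 links C2 to C4. As drawn, the ring has its double bonds at C2-C7 and C4-C3, with C7-C4 single between them. C2 and C3 have no bond to each other in the reactant, and the one new bond, C2-C3, forms across the ring. C2-C7 drops to a single bond, C4-C3 drops to a single bond, and C7-C4 rises to a double bond. The product has two new rings sharing C2-C3: a three-membered ring of C2, C3 and the nitrogen, and a four-membered ring of C2, C3, C4 and C7. C2 now bears the hydroxyl group, the nitrogen, C3 and C7, and C3 bears a hydrogen, the nitrogen, C2 and C4.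

Measured from the minimum at the reactant end of the path, the two barriers share one level, B3LYP-D3(BJ)/def2-SVP in the gas phase, which also gave geometries and harmonic frequencies; in this class one molecule passes through the saddle point. To the electronic barrier is added the change in zero-point energy, the energy that a molecule's vibrations keep even at absolute zero. For this step the calculation gives 99.9 kcal/mol in electronic energy and 97.1 kcal/mol with zero-point energy: its correction is -2.8 kcal/mol. Over 58 counted steps of the class: a median correction of -2.4 kcal/mol, -2.9 kcal/mol to -1.6 kcal/mol for four in five; this step's correction lies inside that range. Taking 2.4 kcal/mol off the electronic barrier of each of these steps gave the one with zero-point energy to within 0.8 kcal/mol in at least four cases in five: the margin to keep. What the median correction gives here, 97.5 kcal/mol, misses the computed 97.1 kcal/mol by 0.4 kcal/mol: inside the margin.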